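Which bonds change, and between which labelled atoms, in the step `O=C/[C:9]([CH:8]=[CH2:2])=[CH:5]/[CH:4]=[C:7]=O>>O=C[C:9]1=[CH:8][CH2:2][C:7](=O)[CH:4]=[CH:5]1`? Read from the drawing of `[CH2:2]=[CH:8]/[C:9](C=O)=[CH:5]\[CH:4]=[C:7]=O`, C9 bears a formyl group, and the same carbon is joined to C8 of a vinyl group and, by a double bond, to C5. C5 and C4 each carry one hydrogen. C4 is doubly bonded to C7, the ketene carbon that bears the oxygen. At the other end of the vinyl group stands C2, a methylene end with two hydrogens. As drawn, from left to right, this step is a six-electron ring closure of a dienylketene to a cyclohexa-2,4-dienone.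

The six carbons C2, C8, C9, C5, C4 and C7 run as one unbroken chain, with the formyl group as its only branch. Along this chain, double bonds stand at C8-C2, C5-C9 and C7-C4, and single bonds stand at C9-C8 and C4-C5. The two chain ends are C2 and C7, and the one new bond, C7-C2, forms between them. No bond breaks in this step. C8-C2 drops to a single bond, C5-C9 drops to a single bond, and C7-C4 drops to a single bond. C9-C8 rises to a double bond, and C4-C5 rises to a double bond. The carbon-oxygen double bond at C7 is drawn on both sides of the arrow, and the formyl group is drawn unchanged. What is new in `O=C[C:9]1=[CH:8][CH2:2][C:7](=O)[CH:4]=[CH:5]1` is a ring of six carbon atoms. Within it, C2 is a methylene group lying between C8 and C7, and C7 is a ketone carbon.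

Geometries from B3LYP-D3(BJ)/def2-SVP; on them electronic energies in the gas phase, barriers from the minimum at the reactant end of the path. Between B3LYP-D3(BJ)/def2-SVP and B3LYP-D3(BJ)/def2-TZVP this step's barrier moves by +0.7 kcal/mol: from 5.6 kcal/mol to 6.3 kcal/mol. Of its class 44 steps are computed alike: for them that move has a median of +1.0 kcal/mol, and eight of ten lie between +0.9 kcal/mol and +1.2 kcal/mol: this step lies under the lower end of that span. For a next step of this class computed alike: add the class's median to the barrier at B3LYP-D3(BJ)/def2-SVP and allow for 0.2 kcal/mol: so near the sum came to the barrier at B3LYP-D3(BJ)/def2-TZVP in eight of ten or more of these steps. Held against this step: the sum, 6.6 kcal/mol, lies 0.3 kcal/mol from the barrier at B3LYP-D3(BJ)/def2-TZVP, 6.3 kcal/mol: outside the allowance.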